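Notes on this step, groups first. The reaction as drawn: `CC(C)[C:6]#[N+:3][CH2-:9].C[C:7](C)=[N:8]CC#N>>CC(C)[C:6]1=[N:3][CH2:9][N:8](CC#N)[C:7]1(C)C`. C6 carries an isopropyl group and is drawn with a triple bond to N3, which bears the formal plus charge. C9 is a bare methylene end with the formal minus charge. In the other molecule, C7 carries two methyl groups and no hydrogen, and it is double-bonded to N8. N8 carries a cyanomethyl group. The step drawn here, read from left to right, is a 1,3-dipolar cycloaddition of a nitrile ylide to an imine. Partner A is `[CH2-:9][N+:3]#[C:6]C(C)C`, which bears N3, C6 and C9, and partner B is `C[C:7](C)=[N:8]CC#N`, which bears C7 and N8.

Two bonds form: C6-C7 and C9-N8. C7-N8 drops to a single bond, and C6-N3 drops from a triple to a double bond. The product is a five-membered ring. In it, C7 is bonded to C6, N8 and both methyl groups, and C9 sits between N3 and N8. Open questions: how long are the new bonds at the saddle point, how far has each come, which partner gives electrons, how high is the climb, and where does the step end?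

The saddle point has a single imaginary frequency of 284i cm-1, and the optimised structure shows lengths of 2.18 Å for C6-C7 and 2.51 Å for C9-N8 at the transition state. For how far things have moved, the charges are IAO charges and the bond orders are of Wiberg's kind, in the IAO basis, at B3LYP-D3(BJ)/def2-SVP. The new bonds stand at C6-C7 with a bond order of 0.33 at the transition state and C9-N8 with a bond order of 0.21. The bonds already present in the drawing have C7-N8 with a bond order of 1.55 and C9-N3 with a bond order of 1.52. C6-C7 stands at 35% of its change in bond order, and C9-N8 stands at 21% of its change in bond order. Where does that put the saddle point on the path? The saddle point is early. And the shape of the path? Along the path the bonds change in one stage, with a synchronicity of 0.74 at the transition state.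

Now the electrons: which way does charge move between the partners? Partner A has given up 0.23 e of charge at the transition state, and partner B has taken up 0.23 e of charge at the transition state. On the orbital side, the gap from the HOMO of partner A to the LUMO of partner B at B3LYP-D3(BJ)/def2-SVP, 4.7 eV, is smaller than the gap from the HOMO of partner B to the LUMO of partner A at B3LYP-D3(BJ)/def2-SVP, 7.0 eV.

Now the height. Unless something else is named, an energy here is an electronic energy at ωB97M-V/def2-TZVP on geometries from B3LYP-D3(BJ)/def2-SVP in the gas phase and a barrier is counted from the separated molecules. The climb comes out as a barrier of 2.8 kcal/mol above the separated molecules, in electronic energy at ωB97M-V/def2-TZVP//B3LYP-D3(BJ)/def2-SVP in the gas phase. The step ends with a reaction energy of -66.8 kcal/mol between the separate, relaxed molecules of the two sides, in electronic energy at ωB97M-V/def2-TZVP//B3LYP-D3(BJ)/def2-SVP in the gas phase.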